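The forecaster had the two drawn structures, the list of bonds that change, and the name of the method. It had no geometry, no energy and no bond order from the calculation itself.

The starting material `O=C1C[O:6][C@H:1]2C[C@@H:4]12` is a bicycle: a three-membered carbon ring sharing one edge with a five-membered ring that holds the ring oxygen O6 and a ketone. C1 carries H1 and is bonded to O6. C4 is the other end of the shared edge and sits next to the carbonyl carbon. In the step written as `O=C1C[O:6][C@H:1]2C[C@@H:4]12>>O=C1C[O+:6]=[C-:1]C[CH2:4]1`, C1-C4 breaks, C1-H1 breaks and C4-H1 forms. The shared edge is gone, so the two small rings merge into one six-membered ring, `O=C1[CH2:4]C[C-:1]=[O+:6]C1`. In that product C1 has only two neighbours and is drawn with a negative formal charge beside a positively charged O6. The three reacting atoms C1, H1 and C4 make up a three-membered ring at the transition state.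

The forecaster reasoned that this step is the reverse of a two-coordinate carbon inserting into a carbon-hydrogen bond. It reasoned that such insertions release a great deal of energy, so the forward direction should be a steep climb. It thought that opening the small ring and the oxygen next to C1 would each take something off the cost. The forecaster concluded that the height of the product would still decide the barrier. From the same argument it expected a transition state that looks like the product. The shared edge should then be stretched beyond bonding distance. The hydrogen was expected to sit close to C4, with its new bond still stretched compared with a settled one.

Now to what the calculation gives for the geometry. The reactant end of the path has a C1-C4 distance of 1.51 Å at the reactant end of the path and a C1-H1 distance of 1.09 Å. The saddle point shows lengths of 1.33 Å for C4-H1 and 1.39 Å for C1-H1 and 1.93 Å for C1-C4 at the transition state. Once the hydrogen has arrived, the calculation finds a C4-H1 distance of 1.11 Å at the product end of the path. The saddle point has a single imaginary frequency of 1176i cm-1, and a look at what moves in that mode is worthwhile: of the stretching of the three forming and breaking bonds in the imaginary mode, C4-H1 makes up 53%, and of the stretching of the three forming and breaking bonds in the imaginary mode, C1-C4 makes up 1%. On the course of the path, the path has a single stage.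

How far along are the bonds at the top? For what comes next, the charges are IAO charges and the bond orders are of Wiberg's kind, in the IAO basis, at B3LYP-D3(BJ)/def2-SVP. The calculation gives C4-H1 with a bond order of 0.47 at the transition state, and the bond order of C1-H1 at the transition state, 0.43, and that of C1-C4, 0.44, are about the same. The bond to the oxygen takes part too, as the calculation finds O6-C1 with a bond order of 1.17 at the transition state. Over the reacting bonds, on average the three forming and breaking bonds stand at 53% of their change in bond order.

For the energies, the level is ωB97M-V/def2-TZVP//B3LYP-D3(BJ)/def2-SVP in the gas phase and the energies are given in electronic energy, unless something else is named; a barrier is counted from the minimum at the reactant end of the path. The calculation gives a 63.3 kcal/mol barrier in electronic energy above the minimum at the reactant end of the path at ωB97M-V/def2-TZVP//B3LYP-D3(BJ)/def2-SVP in the gas phase. The ring-opened product comes with a reaction energy of 35.8 kcal/mol in electronic energy between the minima at the two ends of the path at ωB97M-V/def2-TZVP//B3LYP-D3(BJ)/def2-SVP in the gas phase.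

That leaves the four guesses, one at a time. On the look of the saddle point, the blind forecast that the transition state would be late does not hold: this is a central transition state. On the new bond to hydrogen, the blind forecast of 1.25 Å for C4-H1 at the transition state came out 0.08 Å too short, which counts as a hit. On the opening edge of the small ring, the forecast of 2.20 Å for C1-C4 came out 0.27 Å too long. On the height of the climb, the blind forecast of 56.0 kcal/mol for the barrier in electronic energy above the minimum at the reactant end of the path at ωB97M-V/def2-TZVP//B3LYP-D3(BJ)/def2-SVP in the gas phase came out 7.3 kcal/mol too low.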